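`FC(F)(F)[C:1]([CH:9]=[CH2:6])=[CH2:5].COC(=O)[CH:8]=[CH2:3]`

Six carbons carry all the change in this step: C1, C5, C3, C8, C6 and C9, and at the saddle point these reacting atoms form a ring of six, in the endo arrangement with the diene s-cis. The diene is `FC(F)(F)[C:1]([CH:9]=[CH2:6])=[CH2:5]`, with the trifluoromethyl group on C1. The alkene partner is `COC(=O)[CH:8]=[CH2:3]`, with the ester group on C8. The product is `COC(=O)[C@@H:8]1[CH2:6][CH:9]=[C:1](C(F)(F)F)[CH2:5][CH2:3]1`, a cyclohexene.

Reading the drawn structures, C6-C8 forms and C5-C3 forms, which joins each methylene end of the diene to one carbon of the acrylate. C6-C9 drops to a single bond, C1-C5 drops to a single bond and C8-C3 drops to a single bond. C9-C1 rises to a double bond, so the ring alkene of the product carries the trifluoromethyl group on C1. The ester carbon C8 ends up across the ring from C1, with C6 and C9 on one side and C3 and C5 on the other.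

How high is the climb to this saddle point, and what does ring closure give back? A word on bookkeeping comes before any answer: barriers are counted from the separated molecules; unless something else is named they are given in electronic energy, in the gas phase, at B3LYP-D3(BJ)/def2-SVP. All structures were optimised there, and every other level named below is a single point on those structures. For the step as optimised, the calculation finds an 8.2 kcal/mol barrier in electronic energy above the separated molecules at B3LYP-D3(BJ)/def2-SVP in the gas phase. Across the whole step it returns a -50.3 kcal/mol reaction energy in electronic energy between the separate, relaxed molecules of the two sides at B3LYP-D3(BJ)/def2-SVP in the gas phase.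

What does a chemist see who opens a paper that used another level for this same step? Take the change of functional on the same basis set as the starting case. The saddle point then shows a 6.7 kcal/mol barrier in electronic energy above the separated molecules at PBE0-D3(BJ)/def2-SVP//B3LYP-D3(BJ)/def2-SVP in the gas phase. Set against the geometry's own level, in electronic energy in the gas phase, the change from B3LYP-D3(BJ)/def2-SVP to PBE0-D3(BJ)/def2-SVP//B3LYP-D3(BJ)/def2-SVP lowers the barrier, counted from the separated molecules, by 1.5 kcal/mol. The product side comes with a -60.9 kcal/mol reaction energy in electronic energy between the separate, relaxed molecules of the two sides at PBE0-D3(BJ)/def2-SVP//B3LYP-D3(BJ)/def2-SVP in the gas phase.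

Next is the triple-zeta companion, for which the result is a 9.9 kcal/mol barrier in electronic energy above the separated molecules at PBE0-D3(BJ)/def2-TZVP//B3LYP-D3(BJ)/def2-SVP in the gas phase. Here in electronic energy in the gas phase, the change from B3LYP-D3(BJ)/def2-SVP to PBE0-D3(BJ)/def2-TZVP//B3LYP-D3(BJ)/def2-SVP raises the barrier, counted from the separated molecules, by 1.6 kcal/mol. The ring closure is given as a -53.9 kcal/mol reaction energy in electronic energy between the separate, relaxed molecules of the two sides at PBE0-D3(BJ)/def2-TZVP//B3LYP-D3(BJ)/def2-SVP in the gas phase.

Two range-separated levels remain. One of them yields a 12.5 kcal/mol barrier in electronic energy above the separated molecules at ωB97X-D/def2-SVP//B3LYP-D3(BJ)/def2-SVP in the gas phase, and in electronic energy in the gas phase, the change from B3LYP-D3(BJ)/def2-SVP to ωB97X-D/def2-SVP//B3LYP-D3(BJ)/def2-SVP raises the barrier, counted from the separated molecules, by 4.2 kcal/mol. Its value for the whole step is a -58.0 kcal/mol reaction energy in electronic energy between the separate, relaxed molecules of the two sides at ωB97X-D/def2-SVP//B3LYP-D3(BJ)/def2-SVP in the gas phase.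

The other yields a 15.5 kcal/mol barrier in electronic energy above the separated molecules at ωB97M-V/def2-TZVP//B3LYP-D3(BJ)/def2-SVP in the gas phase, alongside a -50.1 kcal/mol reaction energy in electronic energy between the separate, relaxed molecules of the two sides at ωB97M-V/def2-TZVP//B3LYP-D3(BJ)/def2-SVP in the gas phase. Against the starting value, in electronic energy in the gas phase, the change from B3LYP-D3(BJ)/def2-SVP to ωB97M-V/def2-TZVP//B3LYP-D3(BJ)/def2-SVP raises the barrier, counted from the separated molecules, by 7.2 kcal/mol.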